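`O=[C:5]([CH:3]=[N+:1]=[N-:7])[CH2:9]C1OCCO1>>[N:7]#[N:1].O=[C:5]=[CH:3][CH2:9]C1OCCO1`

`O=[C:5]([CH:3]=[N+:1]=[N-:7])[CH2:9]c1ncco1>>[N:7]#[N:1].O=[C:5]=[CH:3][CH2:9]c1ncco1`

Each of the two reactions drawn here, read from left to right, is a Wolff rearrangement.

One group differs between the two structures: the group on C9. The 1,3-dioxolan-2-yl member carries a saturated five-membered ring with two oxygens and two methylene carbons, joined to C9 through the ring carbon that stands between the oxygens. The oxazol-2-yl member carries a five-membered oxazole ring with one oxygen, one nitrogen and a carbon-carbon double bond, joined to C9 through the ring carbon between its oxygen and nitrogen. Everything else is shared. Each reactant is a diazo ketone: C5 is the ketone carbon, C3 the diazo carbon with one hydrogen, N1 the inner nitrogen with the positive formal charge, N7 the terminal nitrogen with the negative one, and C9 a methylene carbon between C5 and the ring. In both reactions C9-C3 forms, while C9-C5 and C3-N1 break. C5-C3 rises to a double bond, and N1-N7 to a triple bond. The changed group is bonded directly to C9, an atom that gains one bond and loses another, and its own ring atoms keep their bonds as drawn. The products of each reaction are dinitrogen, from N1 and N7, and a ketene that keeps the changed group on C9.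

The energies in both media rest on the geometries optimised in the gas phase; the kind of energy and the level stay the same throughout: electronic energy, at B3LYP-D3(BJ)/def2-SVP; the zero of both barriers is the reactant at its lowest located minimum; two barriers that lie 1.0 kcal/mol or less apart count as too close to call.

The barriers in the gas phase are 44.4 kcal/mol for the 1,3-dioxolan-2-yl member and 45.8 kcal/mol for the oxazol-2-yl member: the 1,3-dioxolan-2-yl member has the lower barrier, by 1.4 kcal/mol.

The 1,3-dioxolan-2-yl member comes to a barrier of 44.2 kcal/mol in a conductor-like polarizable continuum model of toluene, the oxazol-2-yl member to one of 45.1 kcal/mol; with 0.9 kcal/mol between the two, the barriers are too close to call.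

The change from the gas phase to the conductor-like model of toluene moves the 1,3-dioxolan-2-yl member's barrier by -0.2 kcal/mol and the oxazol-2-yl member's by -0.7 kcal/mol; taken as the oxazol-2-yl member's barrier less the 1,3-dioxolan-2-yl member's, the gap is +1.4 kcal/mol in the gas phase and +0.9 kcal/mol in the conductor-like model of toluene, a move of 0.5 kcal/mol.

Taking the counted pairs of the class together, 65 pairs of 69 reactions, 0.3 kcal/mol is the median size of a barrier's move and 0.2 kcal/mol that of a gap's; eight of ten gaps move by 0.3 kcal/mol or less; 24 of the pairs have a gap that is called in the gas phase: in the conductor-like model of toluene the order is kept in 23 of these, turned round in none and too close to call in 1; the class's count takes in this pair too.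

For a further pair of this class, the gap in the gas phase stands for the gap in the conductor-like model of toluene, give or take 0.3 kcal/mol in eight cases of ten; against a gap's 0.2 kcal/mol, a barrier's own median move is 0.3 kcal/mol: more, but not twice as much; the 0.3 kcal/mol comes from the spread of the gaps' moves and says nothing of the error of the continuum model.

The gap of this pair moves by 0.5 kcal/mol, which lies beyond the 0.3 kcal/mol that covers eight cases of ten; and the order that is called in the gas phase cannot be called in the conductor-like model of toluene.

How often such an estimate holds was counted on some computed cases of the class; for further cases it may hold less often.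

Outside that comparison, on the same geometries, the more reliable ωB97M-V/def2-TZVP gives gas-phase barriers of 32.4 kcal/mol for the 1,3-dioxolan-2-yl member and 35.4 kcal/mol for the oxazol-2-yl member. In toluene, by the same solvent shifts as above, they become 32.2 kcal/mol for the 1,3-dioxolan-2-yl member and 34.7 kcal/mol for the oxazol-2-yl member, so there the 1,3-dioxolan-2-yl member has the lower barrier.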